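`C[C:9]#[N+:7][O-:8].COC[CH:2]=[CH2:3]>>COC[C@H:2]1[O:8][N:7]=[C:9](C)[CH2:3]1`

`[CH:9]#[N+:7][O-:8].COC[CH:2]=[CH2:3]>>COC[C@H:2]1[O:8][N:7]=[CH:9][CH2:3]1`

The two reactions shown share their class: either one, taken from left to right as drawn, is a 1,3-dipolar cycloaddition of a nitrile oxide to an alkene.

Both reactions share their alkene on the left-hand side: C2 is double-bonded to the terminal methylene carbon C3 and bears a methoxymethyl group. They also share the reacting atoms of the nitrile oxide beside it, where C9 is triple-bonded to N7 and N7 is bonded to O8, with a formal positive charge on N7 and a formal negative charge on O8. The right-hand side of each reaction is a single molecule holding a ring of five atoms: C2, O8, N7, C9 and C3. That ring has two bonds absent from the left-hand side, C9-C3 and O8-C2. C3-C2 drops to a single bond, C9-N7 is a double bond on the right-hand side, and the formal charges are gone. The one group that is changed is a methyl group in the methyl member and a hydrogen in the hydrogen member; on both sides it sits on C9, itself an atom whose bonds change.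

Gas phase and electronic energy are common to the four reaction energies; lower means further towards the negative; at 1.0 kcal/mol or less apart, two reaction energies are too close to call; right-hand side less left-hand side, taken between the separate, relaxed molecules of the two sides: that is either member's reaction energy; structures are not part of the comparison: reactants and products are those optimised at B3LYP-D3(BJ)/def2-SVP for both levels. At M06-2X/def2-TZVP the reaction energy of the methyl member is -47.4 kcal/mol and that of the hydrogen member -48.7 kcal/mol, so that the hydrogen member lies 1.3 kcal/mol lower. The reaction energies at ωB97M-V/def2-TZVP are -51.2 kcal/mol (the methyl member) and -51.3 kcal/mol (the hydrogen member): a difference of 0.1 kcal/mol, too close to call. The difference, the hydrogen member's reaction energy less the methyl member's, is itself a reaction energy: that of a formal exchange, the hydrogen member's reaction run forwards and the methyl member's run backwards. Between M06-2X/def2-TZVP and ωB97M-V/def2-TZVP the shifts in reaction energy are -3.8 kcal/mol for the methyl member, -2.6 kcal/mol for the hydrogen member; that takes the difference from -1.3 kcal/mol to -0.1 kcal/mol: a change of 1.2 kcal/mol. In this class, where 865 pairs of 961 reactions are counted, a reaction energy shifts by 4.3 kcal/mol in the median, a difference by 0.3 kcal/mol (sizes only); eight in ten differences change by 0.7 kcal/mol at most; a lower member is named at M06-2X/def2-TZVP in 595 pairs; at ωB97M-V/def2-TZVP that member stays lower in 561, gives way in none, and the call is too close in 34; that count includes this pair. If a further pair from the class is to be judged, no correction is applied: the difference at M06-2X/def2-TZVP is taken over at ωB97M-V/def2-TZVP, and eight times out of ten that misses by 0.7 kcal/mol or less; in 561 of the 595 ranked pairs the lower member stays the same; one reaction energy alone shifts by 4.3 kcal/mol in the median, at least double the 0.3 kcal/mol of a difference; what is measured is the change of level, not the error of either level. This pair: a change of 1.2 kcal/mol in the difference, outside the 0.7 kcal/mol that covers eight pairs in ten; the ranking that can be given at M06-2X/def2-TZVP, with the hydrogen member lower, is too close to call at ωB97M-V/def2-TZVP.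

How often such an estimate holds was counted on some computed cases of the class; for further cases it may hold less often.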